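A: For this step, `c1c(ccc(F)c1)/[N:4]=[CH:7]/c1cn(N(c2ccncc2)C)cc1.[C:8]([C@@H]1CCC[N:6]1/[CH:11]=[CH:3]\C)(=O)[OH:9]>>c1([NH:4][C@@H:7](c2ccn(c2)N(C)c2ccncc2)[C@H:3](/[CH:11]=[N+:6]2\CCC[C@H]2[C:8](=O)[O-:9])C)ccc(cc1)F`, I keep meeting several numbers for one saddle point: which of them is "the barrier"?

B: Begin with the bonds, read from the drawing. C7-C3 forms, N4-H9 forms, and H9-O9 breaks. C11-C3 becomes single, N6-C11 turns into a double bond, and C7-N4 falls to a single bond. In the reactant H9 is bonded to O9 of the carboxylic acid; in the product it is bonded to N4, and N6 bears a formal plus charge and O9 a formal minus charge. In kind, the step is an addition of a proline enamine to an imine.

Three questions are open. How high does the saddle point stand? In which kind of energy is that height quoted? From what is it counted?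

To answer them we need a convention: barriers start from the separated molecules, in gas-phase electronic energy, unless noted. Behind the energies and structures stands OrbMol v2, which is a neural network potential. Here the step has a 3.3 kcal/mol barrier above the separated molecules, in electronic energy. The path started from a single initial conformer.

Now the kind of energy. Treating low modes after Grimme means that each vibration's entropy lies between that of a harmonic oscillator and that of a free rotor, closer to the rotor the softer the vibration, while zero-point energy and enthalpy stay harmonic. That treatment gives the step a 21.3 kcal/mol barrier above the isolated molecules, in free energy (low modes treated after Grimme, 298 K, 1 atm). The barrier counted from the separated molecules goes up by 18.0 kcal/mol when free energy takes the place of electronic energy.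

Then the other question: from where is the barrier counted? Two partners offer two zeros, the separated molecules and the pair that they form. Taking the second, the saddle point carries a 17.1 kcal/mol barrier above the partners' complex, in electronic energy. The electronic barrier is 13.8 kcal/mol higher from the two partners' complex than from the separate molecules. The same saddle point also carries a 19.7 kcal/mol barrier above the complex of the two partners, in free energy.

And where does the step lead? The step shows a 2.1 kcal/mol reaction energy from start to end of the path (a count that starts at the reactant complex), in electronic energy. The potential imitates ωB97M-V with def2-TZVPD. To agree with DFT on steps of this kind, the energy of the saddle point was lowered by three tenths of a kcal/mol. Electronic energies hold no zero-point energy, while a hydrogen moves in this step.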